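The bonds to be made in `[cH:10]1[cH:4][n:1][n:6][cH:5][n:11]1.CN(C)[CH:9]=[CH2:8]>>CN(C)[C@@H:9]1[C@H:4]2[CH:10]=[N:11][C@H:5]([N:6]=[N:1]2)[CH2:8]1` are C4-C9 and C5-C8. As drawn, from left to right, this step is a Diels-Alder reaction of an azine with an alkene. On the left stand two molecules. `[cH:10]1[cH:4][n:1][n:6][cH:5][n:11]1` is a triazine, a six-membered ring of three carbons and three nitrogens, in the order C10, C4, N1, N6, C5, N11. C4 and C5 each carry one hydrogen, and C5 is the ring carbon flanked by two nitrogens, N6 and N11. `[CH2:8]=[CH:9]N(C)C` is an alkene with a dimethylamino group and one hydrogen on C9, and with C8 as its methylene end. No pair of atoms bonded on the left is parted on the right: what is lost is bond order. C9-C8 drops to a single bond. C4-N1, N6-C5, C10-C4 and C5-N11 each drop to a single bond. N1-N6 rises to a double bond, and C10-N11 rises to a double bond. The right side is one bicyclic molecule, `CN(C)[C@H:9]1[CH2:8][C@@H:5]2[N:11]=[CH:10][C@H:4]1[N:1]=[N:6]2`, in which C4 and C5 are the bridgeheads, joined by three bridges of two atoms each: N1 and N6, C10 and N11, C9 and C8. In that drawing C4, C5 and C9 are stereocentres. Both levels are run on one set of geometries, from B3LYP-D3(BJ)/def2-SVP; a reaction energy is the difference between the separate, relaxed molecules of the two sides; electronic energies in the gas phase are used throughout. For this step the calculation gives a reaction energy of -8.8 kcal/mol at B3LYP-D3(BJ)/def2-SVP and of -3.5 kcal/mol at B3LYP-D3(BJ)/def2-TZVP; the shift is +5.3 kcal/mol. In this class, with 586 steps counted, the shift has its median at +6.0 kcal/mol; +5.1 kcal/mol to +7.5 kcal/mol holds eight of ten; among those counted, this step lies inside that span. For a further step in this class, the estimate of the reaction energy at B3LYP-D3(BJ)/def2-TZVP is the value at B3LYP-D3(BJ)/def2-SVP plus 6.0 kcal/mol, with a margin of 1.5 kcal/mol (how far the span above reaches from its median); such a margin covers the move from one level to the other and says nothing of the error left at the second. On this step: -8.8 kcal/mol plus 6.0 kcal/mol gives -2.8 kcal/mol; the calculation at B3LYP-D3(BJ)/def2-TZVP has -3.5 kcal/mol, a gap of 0.7 kcal/mol, inside the margin. With the geometries unchanged, a better level, ωB97M-V/def2-TZVP, gives this step a reaction energy of -12.8 kcal/mol.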